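`C[C:6](C)=[CH:9][CH2:5][O:7][S@:1](=O)c1cccc(Cl)c1`

The bonds you have to make and break are C6-S1 and C5-O7, and here is the reaction that holds them: `C[C:6](C)=[CH:9][CH2:5][O:7][S@:1](=O)c1cccc(Cl)c1>>C[C:6](C)([CH:9]=[CH2:5])[S:1](=O)(c1cccc(Cl)c1)=[O:7]`. The step drawn here, read from left to right, is a [2,3] rearrangement of an allyl sulfinate to an allyl sulfone. What are you looking at on the left? An ester of a sulfinic acid, with S1 as its centre. S1 carries three groups as drawn: a doubly bonded oxygen with no label, a phenyl ring with chlorine meta to the sulfur, and O7. The drawing also gives S1 a defined configuration. From O7 the chain runs to C5, a methylene carbon, and on to C9, which bears one hydrogen. C9 is doubly bonded to C6. What sits on C6? Two methyl groups, and no hydrogen. Which atoms react? S1, O7, C5, C9 and C6, and at the saddle point these reacting atoms make a ring of five atoms. Now turn to the right side and ask what is new. C6 bears a new bond to S1, alongside its two methyl groups and C9. C6-C9 drops to a single bond. C9-C5 rises to a double bond, and C5 is now a terminal methylene. O7-S1 rises to a double bond. S1 now bears two doubly bonded oxygens, the chlorophenyl ring and C6, and the drawing marks no configuration there. Gas phase, electronic energies, barriers from the reactant at its lowest located minimum; the geometries come from B3LYP-D3(BJ)/def2-SVP. This step's barrier is 32.9 kcal/mol at B3LYP/def2-SVP and 35.7 kcal/mol at B3LYP-D3(BJ)/def2-SVP: it moves by +2.8 kcal/mol. The moves of 98 steps computed alike in its class have the median -1.2 kcal/mol; between -2.2 kcal/mol and +0.3 kcal/mol fall eight of ten moves: this step lies over the upper end of that span. The allowance is larger than the size of the class's median move, -1.2 kcal/mol, and carries more weight; on a next step computed alike the B3LYP/def2-SVP barrier and the class's median together estimate the barrier that B3LYP-D3(BJ)/def2-SVP would give, allowance 1.5 kcal/mol: of the steps counted, eight of ten or more bear that out. Taken as it is, this step's barrier at B3LYP/def2-SVP misses the one at B3LYP-D3(BJ)/def2-SVP by 2.8 kcal/mol; once the median is added the distance is 4.0 kcal/mol (the sum: 31.7 kcal/mol): outside the allowance; for this one step adding the median widens the miss. This step is not among the 98 steps counted.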